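Problem. The five-membered ring `CC1=NCCO1` falls apart into `CC#N` and `CC=O`, written with labels as `C[C:8]1=[N:9][CH2:5][CH2:4][O:1]1>>C[C:8]#[N:9].[CH3:5][CH:4]=[O:1]`. How high is the barrier above the reactant, and where between the two sides does the transition state lie?

Bond orders (Wiberg, IAO basis) and IAO charges are ours, at B3LYP-D3(BJ)/def2-SVP on the geometries of the data set of Grambow, Pattanaik and Green, as is any energy named at that level. The saddle point and the energies at ωB97X-D3/def2-TZVP are that set's own: electronic energies in the gas phase, each side as the set optimised it, the molecules of a side together as one complex. The set checked that the motion of the imaginary mode fits the bonds that change, and it reports no path followed down from the saddle point.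

Solution. Read the structures as drawn. In the reactant, O1 is bonded to C8 and C4, N9 to C8 and C5, and C4 to C5. Two ring bonds are lost: C8-O1 breaks and N9-C5 breaks. The carbon-carbon bond of C4 and C5 stays, and H4 changes its partner: C4-H4 breaks and C5-H4 forms. What remains of the ring are a nitrile and an aldehyde.

What kind of transition state is this? The forecaster reasoned that two sigma bonds should be stretched before the new pi bonds could pay anything back. It thought that a hydrogen shift between neighbouring ring carbons would be geometrically awkward, so the activation should be that of other ring fragmentations of this kind. The forecaster expected the hydrogen to sit roughly in the middle of its transfer, with C4-H4 stretched beyond a normal bond. It reasoned that the ring nitrogen-carbon bond would be the less opened of the two ring bonds.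

Now the geometry. The calculation gives 1.62 Å for C5-H4 and 1.22 Å for C4-H4 and 2.30 Å for C8-O1 and 2.01 Å for N9-C5 at the transition state. On the bond that gives up the hydrogen: the forecast of 1.38 Å for C4-H4 was 0.16 Å too long. On the ring bond at nitrogen: the forecast of 2.05 Å for N9-C5 was 0.04 Å too long, which counts as a hit.

How far has each bond changed at the saddle point? In shares of bond order, C8-O1 has made 82% of its change in bond order, and N9-C5 has made 64% of its change in bond order. For the hydrogen, C4-H4 has made 36% of its change in bond order, and C5-H4 has made 25% of its change in bond order. Over all of them, the four forming and breaking bonds have made 52% of their change in bond order on average, and the saddle point is central.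

Now the energies. The calculation gives a barrier of 85.8 kcal/mol above the reactant. On that height: the blind forecast of 68.0 kcal/mol for the barrier was 17.8 kcal/mol too low. Between the two sides it gives a reaction energy of 9.8 kcal/mol. For the back reaction it gives a reverse barrier above the products' complex that comes to 76.0 kcal/mol.

The answer: a barrier of 85.8 kcal/mol above the reactant at ωB97X-D3/def2-TZVP; a central transition state.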